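At the reactant end of the path lies an open chain with a fluorine atom at one terminus and a chlorine atom at the other. The reaction as drawn is `F/[CH:7]=[CH:5]/CCC/[CH:6]=[CH:9]/[CH:4]=[CH:3]/Cl>>F[C@@H:7]1[C@H:5]2CCC[C@@H:6]2[CH:9]=[CH:4][C@@H:3]1Cl`. Fluorine sits on C7, which is joined by a double bond to C5. Three methylene groups link C5 to C6. A chain of four carbons, C6, C9, C4 and C3, carries double bonds at C6-C9 and C4-C3, and chlorine sits on C3.

The step drawn here, read from left to right, is an intramolecular Diels-Alder reaction.

Read across the arrow, C6-C5 and C3-C7 are the new bonds, so two bonds form. C9-C4 rises to a double bond, while C6-C9, C4-C3 and C5-C7 each drop to a single bond. The drawn product holds a six-membered ring fused to a five-membered ring, and both halogen atoms stay on the six-membered ring.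

The two pairs of atoms to watch are C6 with C5 and C3 with C7. Here the level is B3LYP-D3(BJ)/def2-SVP in the gas phase, energies are told in electronic energy and a barrier is measured from the minimum at the reactant end of the path, save where something else is named, and the bond orders are of Wiberg's kind, in the IAO basis. Taking those four atoms along the path, the point at 5% of the stretch of the path in which the bonds change has an electronic energy at B3LYP-D3(BJ)/def2-SVP in the gas phase of 14.7 kcal/mol above the minimum at the reactant end of the path, with 2.56 Å for C6-C5 (bond order 0.07), 2.66 Å for C3-C7 (0.06).

Where does the transition state lie in that stretch of the path? The transition state comes at 44% of the stretch of the path in which the bonds change.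

How high does it stand? The calculation finds a barrier that comes to 24.2 kcal/mol above the minimum at the reactant end of the path, in electronic energy at B3LYP-D3(BJ)/def2-SVP in the gas phase. Beside it stands a barrier that comes to 27.3 kcal/mol above the minimum at the reactant end of the path, in electronic energy at ωB97M-V/def2-TZVP//B3LYP-D3(BJ)/def2-SVP in the gas phase. The two rings meet at C6-C5, and at the saddle point the two atoms on these carbons that lie in neither ring stand on opposite sides of that bond, so the ring fusion is trans.

How far have the two forming bonds come at that transition state? The two forming bonds have made 36% of their change in bond order at the transition state, on average: by that measure (under 40% early, over 60% late) it is early; where it lies on the way, in per cent of the stretch, is another measure.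

And which of C6-C5 and C3-C7 has come further there? C6-C5 and C3-C7 are about equally far along at the transition state.

Over the whole stretch, do C6-C5 and C3-C7 change together, or one after the other? Along the path C6-C5 and C3-C7 change together. Placed on the path, C6-C5 is half changed at 53% of the stretch of the path in which the bonds change, and C3-C7 is half changed at 54% of that stretch. The path has a single stage.

Turn once more to C6-C5 and C3-C7: the point at 96% of the stretch of the path in which the bonds change has an electronic energy at B3LYP-D3(BJ)/def2-SVP in the gas phase of 14.5 kcal/mol below the minimum at the reactant end of the path, with 1.69 Å for C6-C5 (bond order 0.90), 1.73 Å for C3-C7 (0.89). The point at 96% of that stretch is not the path's end: its energy stands 13.9 kcal/mol above the minimum at the product end of the path. The step as a whole has a reaction energy that comes to -28.4 kcal/mol between the minima at the two ends of the path, in electronic energy at B3LYP-D3(BJ)/def2-SVP in the gas phase.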